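Let us begin with what is on the board. The first reaction as drawn is `C[Si](C)(C)[N:6]=[N+:5]=[N-:4].C/[CH:7]=[CH:3]\[N+](=O)[O-]>>C[Si](C)(C)[N:6]1[N:5]=[N:4][C@H:7](C)[C@@H:3]1[N+](=O)[O-]`, and the second is `Cc1ccc([N:6]=[N+:5]=[N-:4])cc1.C/[CH:7]=[CH:3]\[N+](=O)[O-]>>Cc1ccc([N:6]2[N:5]=[N:4][C@H:7](C)[C@@H:3]2[N+](=O)[O-])cc1`. In both, the alkene carries a nitro group on C3 and a methyl group on C7, and the azide presents its two ends, N6 and N4. N6-C3 forms, N4-C7 forms, and the product holds a ring of five atoms. On the way there, C3-C7 drops to a single bond and N6-N5 drops to a single bond.

We change one thing: the group on N6, trimethylsilyl in one member and 4-methylphenyl in the other. That group stands directly on an atom that gains a bond. N4, at the other end of the azide, lies two bonds away from N6. The nitro and methyl groups stay in place.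

So what do we want to know? What does this swap do to the barrier? Does it touch N6-C3 alone, or N4-C7 as well? Where does each reaction end?

Energies need a convention, and ours is this: the setting, unless another is named: electronic energy, ωB97M-V/def2-TZVP//B3LYP-D3(BJ)/def2-SVP, the gas phase, with a barrier measured from the separated molecules. For the barrier, the calculation finds that going from the trimethylsilyl member to the 4-methylphenyl member lowers the barrier in electronic energy above the separated molecules at ωB97M-V/def2-TZVP//B3LYP-D3(BJ)/def2-SVP in the gas phase by 2.0 kcal/mol, from 20.1 kcal/mol to 18.1 kcal/mol.

Now we look inside each transition state. By bond order is meant the Wiberg bond order in the IAO basis, at B3LYP-D3(BJ)/def2-SVP. We take N6-C3 to begin with, the new bond at the nitrogen that carries the group. How far has it come in each member? The share of its change in bond order that N6-C3 has made at the transition state of the trimethylsilyl member, 36%, is larger than that at the transition state of the 4-methylphenyl member, 30%.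

Then we go to the other end of the azide, to N4-C7, and to the two new bonds on average. The two members are about the same in the mean share of their change in bond order that the two forming bonds have made and the share of its change in bond order that N4-C7 has made, all at the transition state.

Within the 4-methylphenyl member, which of the two new bonds has come further? At the transition state of the 4-methylphenyl member, N6-C3 is less advanced than N4-C7.

How evenly do the two bonds change in each member? The synchronicity at the transition state of the trimethylsilyl member, 0.86, is larger than that at the transition state of the 4-methylphenyl member, 0.79.

Where does each step end, once the ring is closed? Here the calculation has it that the reaction energy in electronic energy between the separate, relaxed molecules of the two sides at ωB97M-V/def2-TZVP//B3LYP-D3(BJ)/def2-SVP in the gas phase for the 4-methylphenyl member, -33.8 kcal/mol, is lower than that for the trimethylsilyl member, -30.2 kcal/mol.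

A second pair of barriers stands beside the first: the barrier in electronic energy above the separated molecules at B3LYP-D3(BJ)/def2-SVP in the gas phase for the 4-methylphenyl member, 11.7 kcal/mol, is lower than that for the trimethylsilyl member, 13.0 kcal/mol.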